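Exam question: when the geometries stay fixed, how far does the barrier of this step differ from level to level?

On the left of `c1ccc([N-:9][N+:2]#[CH:1])cc1.CS[C:4]#[C:6]C>>CS[c:4]1[n:9](-c2ccccc2)[n:2][cH:1][c:6]1C`, N9 carries the phenyl ring and a formal negative charge, N2 next to it carries a formal positive charge, and C1 at the end bears one hydrogen. In the alkyne, C4 carries the methylsulfanyl group and C6 a methyl group. Two bonds form, C1-C6 and N9-C4. They close a ring of five atoms in the product `CS[c:4]1[c:6](C)[cH:1][n:2][n:9]1-c1ccccc1`, which holds N9, N2, C1, C6 and C4. The step drawn here, read from left to right, is a 1,3-dipolar cycloaddition of a nitrile imine to an alkyne. At the saddle point the reacting atoms form a ring of five atoms.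

The saddle point and the minima on both sides were optimised at B3LYP-D3(BJ)/def2-SVP in the gas phase; every other level is a single point on those geometries. Which way and by how much does each other level shift the barrier? What is the barrier itself at each level, and what is the reaction energy? The level is B3LYP-D3(BJ)/def2-SVP in the gas phase, the energies are given in electronic energy and a barrier is counted from the separated molecules, unless something else is named.

Begin with the levels that leave out the dispersion term. Set against B3LYP-D3(BJ)/def2-SVP, B3LYP/6-31G(d)//B3LYP-D3(BJ)/def2-SVP raises the barrier, counted from the separated molecules, by 6.1 kcal/mol; both barriers are in electronic energy in the gas phase. On the dispersion term itself, at B3LYP-D3(BJ)/def2-SVP, in electronic energy, the D3(BJ) dispersion term lowers the barrier, counted from the separated molecules, by 7.6 kcal/mol. Next comes the basis set of B3LYP-D3(BJ)/def2-TZVP, with the dispersion term kept. Set against B3LYP-D3(BJ)/def2-SVP, B3LYP-D3(BJ)/def2-TZVP//B3LYP-D3(BJ)/def2-SVP raises the barrier, counted from the separated molecules, by 2.0 kcal/mol; both barriers are in electronic energy in the gas phase. Two other functionals remain, each with its own basis set. Turning to the first of them, set against B3LYP-D3(BJ)/def2-SVP, M06-2X/def2-TZVP//B3LYP-D3(BJ)/def2-SVP raises the barrier, counted from the separated molecules, by 5.7 kcal/mol; both barriers are in electronic energy in the gas phase. For the second, set against B3LYP-D3(BJ)/def2-SVP, ωB97X-D/6-311+G(d,p)//B3LYP-D3(BJ)/def2-SVP raises the barrier, counted from the separated molecules, by 4.9 kcal/mol; both barriers are in electronic energy in the gas phase.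

With the shifts stated, what is the barrier itself at each level? Keeping the structures of the saddle point and of the minima on both sides as B3LYP-D3(BJ)/def2-SVP gave them, the barrier in electronic energy above the separated molecules in the gas phase is 5.3 kcal/mol at B3LYP-D3(BJ)/def2-SVP, 11.4 kcal/mol at B3LYP/6-31G(d), 12.9 kcal/mol at B3LYP/def2-SVP, 7.3 kcal/mol at B3LYP-D3(BJ)/def2-TZVP, 11.0 kcal/mol at M06-2X/def2-TZVP and 10.2 kcal/mol at ωB97X-D/6-311+G(d,p).

The remaining open matter is the energy between the two sides of the step, taken level by level in the same order. The calculation assigns the step a reaction energy that comes to -104.9 kcal/mol between the separate, relaxed molecules of the two sides, in electronic energy at B3LYP-D3(BJ)/def2-SVP in the gas phase. Next stands a reaction energy that comes to -95.9 kcal/mol between the separate, relaxed molecules of the two sides, in electronic energy at B3LYP/6-31G(d)//B3LYP-D3(BJ)/def2-SVP in the gas phase. After it comes a reaction energy that comes to -94.7 kcal/mol between the separate, relaxed molecules of the two sides, in electronic energy at B3LYP/def2-SVP//B3LYP-D3(BJ)/def2-SVP in the gas phase. With the dispersion term back in place there is a reaction energy that comes to -96.3 kcal/mol between the separate, relaxed molecules of the two sides, in electronic energy at B3LYP-D3(BJ)/def2-TZVP//B3LYP-D3(BJ)/def2-SVP in the gas phase. Then comes a reaction energy that comes to -101.6 kcal/mol between the separate, relaxed molecules of the two sides, in electronic energy at M06-2X/def2-TZVP//B3LYP-D3(BJ)/def2-SVP in the gas phase. The final entry is a reaction energy that comes to -107.8 kcal/mol between the separate, relaxed molecules of the two sides, in electronic energy at ωB97X-D/6-311+G(d,p)//B3LYP-D3(BJ)/def2-SVP in the gas phase.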